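`[H]/N=[C:1](/[C:8](C)=O)[C:3](C=C)=[CH2:9]`

The ring in which the bonds change has four atoms at the saddle point, C1, C3, C9 and C8, and the step as drawn is `[H]/N=[C:1](/[C:8](C)=O)[C:3](C=C)=[CH2:9]>>C=C[C:3]([CH2:9][C:8](C)=O)=[C:1]=N`. A class here gathers steps in which the same bonds change; in this step a carbon-carbon bond forms, a carbon-carbon bond breaks, a carbon-carbon single bond becomes a double bond and a carbon-carbon double bond becomes a single bond; its fellow members are steps that start from one molecule, from two public data sets, recomputed here. In the steps of one class the same bonds change and the same ones share an atom; the members have at most 10 non-hydrogen atoms.

My notes on the drawing: the reactant is an open-chain imine whose nitrogen carries one hydrogen. C1 is the imine carbon, double bonded to that nitrogen and singly bonded to two carbons, C8 and C3. C8 is the carbonyl carbon of an acetyl group, with its oxygen and a methyl group. C3 bears a vinyl group and is double bonded to C9, a terminal methylene carbon with two hydrogens. That makes C3 an inner carbon of a diene, with the imine carbon as its substituent.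

The acetyl carbon C8 changes partner: C1-C8 breaks and C8-C9 forms. C1-C3 rises to a double bond, and C3-C9 drops to a single bond. The product is a ketenimine, and what is new in it is the cumulated run from C3 through C1 to nitrogen, with two double bonds meeting at C1, which now bears no substituent. C9 is now a methylene link between C3 and the carbonyl carbon C8.

B3LYP-D3(BJ)/def2-SVP, gas phase, for energies, geometries and harmonic frequencies alike; in this class one molecule passes through the saddle point, and both barriers count from the minimum at the reactant end of the path. The energy that vibrations keep at absolute zero, the zero-point energy, differs between starting point and saddle point: that difference is added to the electronic barrier. In electronic energy the barrier is 73.5 kcal/mol, with zero-point energy 71.1 kcal/mol: this step's correction comes to -2.4 kcal/mol. Four in five of 812 counted steps of the class show a correction from -3.5 kcal/mol to -1.4 kcal/mol, median -2.6 kcal/mol; this step's correction lies inside that range. For a further step of the class: its electronic barrier less 2.6 kcal/mol, margin 1.2 kcal/mol: enough in at least four of five counted steps. Here: 70.9 kcal/mol with the median correction, 71.1 kcal/mol by the calculation: 0.2 kcal/mol apart, inside the margin.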